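How high is the climb to open this four-membered ring of one sulfur and three carbons? We put the step on the board: `C[C:9]1=[CH:7][S:3][C@H:4]1Oc1ccccc1>>C/[C:9]([CH:7]=[S:3])=[CH:4]\Oc1ccccc1`. As drawn, from left to right, this step is a four-electron ring opening of a 2H-thiete.

We read the left side slowly. The ring holds S3, C4, C9 and C7, with a double bond between C7 and C9. C9 carries the methyl group, while C4 carries a hydrogen and the phenoxy group. On the right, the ring has gone and an open chain remains, with S3 at its end.

Now we go through the drawn changes. S3-C4 breaks. S3-C7 rises to a double bond, C9-C4 rises to a double bond, and C7-C9 drops to a single bond. The phenoxy group stays on C4 and the methyl group stays on C9.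

That leaves us with some open questions. How long is S3-C4 at the saddle point? How far have the other three bonds moved by then? Which end of the breaking bond gains electrons on the way up?

We begin with the length. The reactant minimum has an S3-C4 distance of 1.94 Å at the reactant end of the path, and the saddle point has an S3-C4 distance of 2.50 Å at the transition state.

We need one definition for the next part: by bond order is meant the Wiberg bond order in the IAO basis, by charge the IAO charge, at B3LYP-D3(BJ)/def2-SVP. At the saddle point, we find a bond order of 0.47 for S3-C4 at the transition state. S3-C4 has made 54% of its change in bond order.

Around the rest of the ring, the calculation has a bond order of 1.34 for S3-C7, a bond order of 1.19 for C9-C4 and a bond order of 1.57 for C7-C9. The transition state is central, and the path runs in one stage.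

For the electrons, we set the two ends of the breaking bond side by side. The reactant has a charge of 0.04 e on S3 at the reactant end of the path and a charge of 0.05 e on C4. The saddle point has a charge of -0.15 e on S3 at the transition state and a charge of 0.15 e on C4.

Now we can return to our opening question. Energies are given in electronic energy at PBE0-D3(BJ)/def2-TZVP//B3LYP-D3(BJ)/def2-SVP in the gas phase and a barrier is counted from the minimum at the reactant end of the path, unless something else is named. For the ring opening, the calculation gives a 13.5 kcal/mol barrier above the minimum at the reactant end of the path, in electronic energy at PBE0-D3(BJ)/def2-TZVP//B3LYP-D3(BJ)/def2-SVP in the gas phase.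

Does a continuum of acetonitrile move that height? Going from the gas phase to the SMD (solvation model based on density) continuum model of acetonitrile at B3LYP-D3(BJ)/def2-SVP, in electronic energy, moves the barrier, counted from the reactant at its lowest located minimum, by 0.1 kcal/mol: the two values count as about the same.

And where does the step end? The open chain comes out with a reaction energy of -1.6 kcal/mol between the minima at the two ends of the path, in electronic energy at PBE0-D3(BJ)/def2-TZVP//B3LYP-D3(BJ)/def2-SVP in the gas phase.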